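In `CCC[C:9](=[O:7])[CH:4]=[C:6]=[O:10].C1C[C:1](=[O:2])C1>>CCC[C:9]1=[CH:4][C:6](=[O:10])[O:2][C:1]2(CCC2)[O:7]1`, the bonds that have to be made are O7-C1 and C6-O2, and no atom leaves its partner outright, so that nothing is broken entirely.

As drawn, from left to right, this step is a [4+2] cycloaddition of an alpha-oxoketene with a carbonyl compound to a 1,3-dioxin-4-one.

The left side holds two molecules. The alpha-oxoketene `CCC[C:9](=[O:7])[CH:4]=[C:6]=[O:10]` is an open chain in which C9 carries a propyl group and the carbonyl oxygen O7; C9 is joined to C4, a carbon with one hydrogen, and C4 is joined by a double bond to C6, which is doubly bonded to O10. The carbonyl compound `[O:2]=[C:1]1CCC1` is cyclobutanone, a four-membered ring of carbons in which C1 bears O2 and is flanked by two methylene groups. The right side holds the single molecule `CCC[C:9]1=[CH:4][C:6](=[O:10])[O:2][C:1]2(CCC2)[O:7]1`, with a six-membered ring of the atoms C9, C4, C6, O2, C1 and O7. C1-O2 drops to a single bond, O7-C9 drops to a single bond, and C4-C6 drops to a single bond. C9-C4 rises to a double bond. In the product C1 bears both O2 and O7 and is also a member of the four-membered ring, which shares this one atom with the six-membered ring.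

The energies are electronic, in the gas phase; both levels are run on one set of geometries, from B3LYP-D3(BJ)/def2-SVP; each reaction energy is taken between the separate, relaxed molecules of the two sides.

For this step the calculation gives a reaction energy of -30.9 kcal/mol at B3LYP-D3(BJ)/def2-SVP and of -23.0 kcal/mol at B3LYP-D3(BJ)/def2-TZVP; that is a shift of +7.9 kcal/mol.

Among the 473 steps counted for this class, shifts run from +6.4 kcal/mol to +9.2 kcal/mol in eight cases of ten, with a median of +7.6 kcal/mol; this step, one of those counted, lies inside that span.

For a further step in this class, add 7.6 kcal/mol to the value at B3LYP-D3(BJ)/def2-SVP, and the result estimates that step's reaction energy at B3LYP-D3(BJ)/def2-TZVP, usually to within 1.6 kcal/mol, as far as that span reaches from the median; that margin is on the change of level alone.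

Worked on this step, -30.9 kcal/mol plus 7.6 kcal/mol makes -23.3 kcal/mol; the value computed at B3LYP-D3(BJ)/def2-TZVP is -23.0 kcal/mol, 0.3 kcal/mol away, inside the margin.

How often such an estimate holds was counted on some computed cases of the class; for further cases it may hold less often.

On the same geometries the more reliable ωB97M-V/def2-TZVP gives this step a reaction energy of -30.3 kcal/mol.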